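The selenium atom in `C[Se@](=O)CCc1ccccc1F` carries three groups as drawn: a methyl group, an oxygen on a double bond, and a two-carbon chain. That chain runs through two methylene carbons, and the second of them is joined directly to a benzene ring. The ring has a fluorine on the carbon next to the one that bears the chain. Drawn with its labels, the step is `C[Se@:4](=[O:1])[CH2:8][CH2:7]c1ccccc1F>>C[Se:4][OH:1].Fc1ccccc1[CH:7]=[CH2:8]`. The step drawn here, read from left to right, is a selenoxide syn elimination.

Five atoms take part in the step. Se4 is the selenium and O1 is its oxygen. C8 is the methylene carbon on selenium, with two hydrogens of its own. C7 is the methylene carbon on the ring, and H7 is one of its two hydrogens. The methyl group on Se4, the benzene ring and the fluorine stand outside the list of bonds that change.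

The oxygen and the hydrogen on the far carbon of the chain are the pair that connect: H7-O1 forms, and the C7-H7 bond breaks. The chain also parts from selenium, as the C8-Se4 bond breaks, so one molecule gives two. C7-C8 rises to a double bond, and Se4-O1 drops to a single bond. At the saddle point the reacting atoms form a ring of five atoms: O1, H7, C7, C8 and Se4.

The products are `C[Se]O` and `C=Cc1ccccc1F`. The first has a new hydroxyl group on selenium, which now bears that group and its methyl group. The second has a new vinyl group on the fluorinated ring.

Counted from the reactant at its lowest located minimum; in this class one molecule passes through the saddle point; all at B3LYP-D3(BJ)/def2-SVP, geometries and harmonic frequencies too, as an ideal gas at 298.15 K and 1 atm. Added here are the changes in zero-point energy and thermal enthalpy and the entropy term, which is minus the temperature times the change in entropy. In electronic energy 18.1 kcal/mol, in free energy 14.8 kcal/mol: this reaction's correction comes to -3.3 kcal/mol. 69 reactions counted for the class: a median correction of -3.6 kcal/mol, four in five between -4.3 kcal/mol and -3.0 kcal/mol; here it lies inside that range. A margin of 0.7 kcal/mol around the electronic barrier less 3.6 kcal/mol took in at least four in five of these reactions: keep it for a further reaction. 18.1 kcal/mol less 3.6 kcal/mol leaves 14.5 kcal/mol; computed: 14.8 kcal/mol; the gap, 0.3 kcal/mol, lies inside the margin.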